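`CCC[C:2]1=[CH:5][C@@H:6](C)[S:7](=O)(=O)[CH2:8]1`

A propyl group sits on C2 and a methyl group on C6 of the five-membered sulfone ring in the reaction as drawn: `CCC[C:2]1=[CH:5][C@@H:6](C)[S:7](=O)(=O)[CH2:8]1>>CCC[C:2](/[CH:5]=[CH:6]/C)=[CH2:8].O=[S:7]=O`. As drawn, from left to right, this step is a cheletropic loss of sulfur dioxide from a 3-sulfolene to a diene. The ring runs from C2 through C5, C6, S7 and C8 back to C2, and its one carbon-carbon double bond lies between C2 and C5. C2 bears no hydrogen: its neighbours are C5, C8 and the propyl chain. C5 bears one hydrogen. C6 is a stereocentre, with a hydrogen, the methyl group, C5 and S7 around it. C8 is a ring methylene with two hydrogens and stands between C2 and S7. S7 is the sulfone sulfur, and it holds two oxo oxygens besides its two ring bonds, to C6 and to C8. The two carbons on sulfur differ as drawn: C6 carries the methyl group, and C8 carries hydrogens alone. Each of them is allylic, one bond away from the double bond of the ring. Two bonds break in this step, C6-S7 and C8-S7, and S7 departs with both its oxygens as sulfur dioxide, `O=S=O`. No hydrogen moves. The other three bonds change order: C6-C5 rises to a double bond, C2-C8 rises to a double bond, and C5-C2 drops to a single bond. The open chain that remains is the diene `[CH2:8]=[C:2](/[CH:5]=[CH:6]/C)CCC`, in which C8 is a terminal methylene on C2, C2 keeps the propyl group, and C6 bears the methyl group and a hydrogen at one end of a double bond drawn trans. The geometries come from B3LYP-D3(BJ)/def2-SVP; the barriers, electronic energies in the gas phase, count from the reactant at its lowest located minimum. This step's barrier is 19.5 kcal/mol at B3LYP-D3(BJ)/def2-SVP and 33.3 kcal/mol at ωB97M-V/def2-TZVP: it moves by +13.8 kcal/mol. Eight of ten of the 477 steps of its class computed alike show a move between +13.2 kcal/mol and +15.4 kcal/mol, with a median of +14.2 kcal/mol: this step lies inside that span. A next step of this class computed alike: its barrier at B3LYP-D3(BJ)/def2-SVP plus the class's median, give or take 1.2 kcal/mol, is what to expect at ωB97M-V/def2-TZVP: it held in eight of ten or more of these steps. For this step too the sum came within the allowance: 33.7 kcal/mol, 0.4 kcal/mol from its barrier at ωB97M-V/def2-TZVP.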